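Let us put the reactant on the board, `C[C@@H:5]1[C:3](=O)[NH:6][CH:9]=[CH:7]1`, and read what sits where. It is a ring of five atoms: C5, C3, N6, C9 and C7. C5 carries a methyl group and the hydrogen H5. Its ring neighbours are the carbonyl carbon C3 on one side and the alkene carbon C7 on the other. C3 bears the carbonyl oxygen and is bonded to N6, which holds its own hydrogen. N6 is joined to C9, and C9 is drawn with a double bond to C7.

Now the product, `[H]/[N:6]=[CH:9]/[CH:7]=[C:5](/C)[CH:3]=O`. The ring is gone and we have an open chain. The former H5 now sits on C3, so C3 has become an aldehyde carbon. N6 keeps its hydrogen and is drawn as an imine nitrogen, doubly bonded to C9. C5 still carries the methyl group.

So we can list what must happen. C5-H5 breaks. C3-H5 forms. N6-C3 breaks, and that opens the ring. In the carbon chain, C5-C7 rises to a double bond, C7-C9 drops to a single bond, and C9-N6 rises to a double bond. Counting H5 along with the five ring atoms, the reacting atoms make a ring of six.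

What is open? H5 only has to move from one carbon to its neighbour. Does it leave C5 while it binds to C3, or one and then the other? Where does the ring opening at N6-C3 stand in relation to that shift? Where along the way is the top of the energy profile, and how high is it?

Two conventions, so that we all speak the same language. For the bonding, charges are IAO charges and bond orders are Wiberg bond orders in the IAO basis. For the energies, the level is B3LYP-D3(BJ)/def2-SVP in the gas phase and the energies are given in electronic energy, unless something else is named; a barrier is counted from the minimum at the reactant end of the path.

We start with the hydrogen, which has one bond to give up and one to make. The calculation gives that along the path C5-H5 and C3-H5 change together. For the amide bond relative to the new bond at the carbonyl carbon, along the path C3-H5 changes before N6-C3.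

Next, where is the saddle point? In the calculation the transition state comes at 34% of the stretch of the path in which the bonds change. Let us look at the molecule there, with an eye on where H5 stands between its two carbons and on what still holds the ring closed: at 34% of the stretch of the path in which the bonds change the electronic energy at B3LYP-D3(BJ)/def2-SVP in the gas phase is 51.9 kcal/mol above the minimum at the reactant end of the path, with C3-H5 at 1.23 Å (bond order 0.61), C5-H5 at 1.76 Å (0.18), N6-C3 at 1.52 Å (0.82).

The height of the climb then comes out as a 51.9 kcal/mol barrier in electronic energy above the minimum at the reactant end of the path at B3LYP-D3(BJ)/def2-SVP in the gas phase. On the same geometries, the second method gives a 52.9 kcal/mol barrier in electronic energy above the minimum at the reactant end of the path at ωB97M-V/def2-TZVP//B3LYP-D3(BJ)/def2-SVP in the gas phase.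

Beyond the top, the thing to watch is the distance between N6 and C3, and what is left of the contact between H5 and its old carbon. We go straight to the end of the stretch, where the chain is open, and the calculation finds that at 100% of the stretch of the path in which the bonds change the electronic energy at B3LYP-D3(BJ)/def2-SVP in the gas phase is 38.9 kcal/mol above the minimum at the reactant end of the path, with C3-H5 at 1.13 Å (bond order 0.88), C5-H5 at 2.20 Å (0.01), N6-C3 at 2.20 Å (0.17).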